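Which bonds have to be made and which broken in `[CH:3]#[N+:2][CH2-:7].COC(=O)OC[C:5]#[CH:8]>>COC(=O)OC[C:5]1=[CH:8][CH2:7][N:2]=[CH:3]1`? As drawn, from left to right, this step is a 1,3-dipolar cycloaddition of a nitrile ylide to an alkyne.

Two bonds to make: C3-C5 and C7-C8. No bond breaks as drawn. The left side has two molecules. The ylide `[CH:3]#[N+:2][CH2-:7]` is a three-atom chain of C3, N2 and C7, with a triple bond from C3 to N2, a formal plus on N2 and a formal minus on C7. The other partner, `[CH:8]#[C:5]COC(=O)OC`, is a terminal alkyne, with C5 and C8 joined by the triple bond. The right side has one molecule, `COC(=O)OC[C:5]1=[CH:8][CH2:7][N:2]=[CH:3]1`, with no formal charge on N2 or C7. Its five-membered ring holds all five labelled atoms. C5-C8 is a triple bond on the left and a double bond on the right. The carbon-nitrogen triple bond of the ylide is a double bond in the ring, between the same two atoms. Now the reacting atoms: C3 carries one hydrogen, C7 carries two and C8 carries one. C5 is the substituted end of the alkyne, carrying a methylene linked through oxygen to the methyl carbonate group. Note for later: as drawn, this substituted end bonds to the ylide's one-hydrogen carbon, and the terminal alkyne carbon bonds to the ylide's methylene end.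

Each reaction energy is the difference between the separate, relaxed molecules of the two sides: what the product side has, less what the reactant side has; the class is one in which two molecules become one; the geometries, the harmonic frequencies and the energies all come from one level, B3LYP-D3(BJ)/def2-SVP in the gas phase; free energies are for ideal gases at 298.15 K, each species at 1 atm. The electronic reaction energy of this step, -95.3 kcal/mol, becomes -76.0 kcal/mol in free energy: the correction amounts to +19.3 kcal/mol. +14.5 kcal/mol is the entropy term by itself: two freely moving molecules have become one, which trades translation and rotation for vibration; the rest of the correction, +4.8 kcal/mol, is zero-point energy and thermal enthalpy. Whatever the class, over 22,021 computed steps in which two molecules become one, the largest with 28 non-hydrogen atoms, the corrections have their median at +18.1 kcal/mol; +16.1 kcal/mol to +19.7 kcal/mol holds four in five; so a step of no known class is estimated by its electronic reaction energy plus 18.1 kcal/mol, with 2.0 kcal/mol as the margin. That count is mostly of cycloadditions, though, and a whole class of any kind can lie outside its margin, often at about 15 kcal/mol. +19.5 kcal/mol is the median correction of 296 counted steps of this one class; four in five of them lie from +18.7 kcal/mol to +20.5 kcal/mol; the step told here stands inside that range. The reaction energy in free energy of a further step of this class is estimated by its electronic reaction energy plus 19.5 kcal/mol, the margin being 1.0 kcal/mol (how far that range reaches from its median); such a margin covers the correction alone and says nothing of how accurate either reaction energy is. Worked on this step, the rule by the count of molecules gives -77.2 kcal/mol; computed: -76.0 kcal/mol; 1.2 kcal/mol apart, inside the count's margin of 2.0 kcal/mol. By the class's median, -95.3 kcal/mol plus 19.5 kcal/mol, the estimate for this step is -75.8 kcal/mol: a gap of 0.2 kcal/mol to the computed -76.0 kcal/mol, inside the class's margin of 1.0 kcal/mol; the nearer estimate is the class's.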